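`CC[N+:5](=[CH2:7])[O-:1].CN(C)C(=O)[C:8]#[N:6]`

Start with the bonds that have to be made: C7-N6 and O1-C8 are the two new ones in this reaction, `CC[N+:5](=[CH2:7])[O-:1].CN(C)C(=O)[C:8]#[N:6]>>CC[N:5]1[CH2:7][N:6]=[C:8](C(=O)N(C)C)[O:1]1`. As drawn, from left to right, this step is a 1,3-dipolar cycloaddition of a nitrone to a nitrile.

What are the two molecules? You can read the left one, `[CH2:7]=[N+:5]([O-:1])CC`, as a chain of three reacting atoms: the methylene carbon C7 is double-bonded to N5, and N5 is single-bonded to O1. N5 also bears an ethyl group. As drawn, N5 carries a formal positive charge and O1 a formal negative charge. C7 bears two hydrogens besides its bond to N5.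

Now the right one, `CN(C)C(=O)[C:8]#[N:6]`. Here N6 is triple-bonded to C8. N6 is the terminal atom and bears no substituent, while C8 bears a dimethylamide group through its carbonyl carbon. The atoms of that group keep all their bonds as drawn, and so do the ethyl group and the two hydrogens on C7.

Which atom bonds to which? Follow the labels. C7, the carbon end of the chain, bonds to N6, the nitrogen end of the nitrile. O1, the oxygen end of the chain, bonds to C8, the carbon end of the nitrile.

Which bond has to be broken outright? None, as drawn. C7-N5 drops to a single bond, and N6-C8 drops to a double bond. N5-O1 is drawn as a single bond on both sides of the arrow.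

And what is new in the product, `CC[N:5]1[CH2:7][N:6]=[C:8](C(=O)N(C)C)[O:1]1`? It holds a five-membered ring made of N5, C7, N6, C8 and O1. N5 and O1 are now formally neutral, C7 is a ring methylene, and C8 bears the dimethylamide group outside the ring.

In this class two molecules meet at the saddle point; level, geometries and harmonic frequencies: B3LYP-D3(BJ)/def2-SVP; ideal gases, 298.15 K, 1 atm each; barriers count from the separated molecules. The Gibbs free energy of activation is the electronic barrier plus the changes in zero-point energy and thermal enthalpy, plus the entropy term, which is minus the temperature times the change in entropy. The barrier goes from 5.4 kcal/mol in electronic energy to 20.1 kcal/mol in free energy: by +14.7 kcal/mol. Two molecules become one unit at the saddle point, so free motion turns into vibration: the entropy term alone comes to +13.7 kcal/mol. Four in five of 49 counted reactions of the class show a correction from +13.5 kcal/mol to +14.8 kcal/mol, median +14.1 kcal/mol; here it lies inside that range. For a further reaction of the class: its electronic barrier plus 14.1 kcal/mol, margin 0.7 kcal/mol: enough in at least four of five counted reactions. Here: 19.5 kcal/mol by the sum, 20.1 kcal/mol by the calculation: 0.6 kcal/mol apart, inside the margin.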